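`C1CCC(C[S:5][O:3][CH2:2][C:9]#[CH:6])C1`

A: Start with what hangs on the reacting atoms. S5 carries a cyclopentylmethyl group and is bonded to O3. O3 sits on the methylene carbon C2, and C2 is attached to C9, the inner carbon of a triple bond whose other end, C6, bears one hydrogen. The step as drawn is `C1CCC(C[S:5][O:3][CH2:2][C:9]#[CH:6])C1>>C1CCC(C[S@:5]([CH:6]=[C:9]=[CH2:2])=[O:3])C1`.

B: So what has to change?

A: C6-S5 forms and C2-O3 breaks. O3-S5 rises to a double bond, and so does C9-C2. C6-C9 is triple as drawn on the left and double as drawn on the right. At the transition state the reacting atoms form a ring of five atoms.

A: The step drawn here, read from left to right, is a [2,3]-sigmatropic rearrangement of a propargylic sulfenate to an allenyl sulfoxide.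

B: And what would one expect from the structures alone?

A: The forecaster reasoned that the sulfoxide should be much more stable than the sulfenate, and that the transition state should therefore come early on the path. It reasoned that C2-O3 would change before C6-S5, since the long approach of C6 to S5 should lag behind the loosening of that polar bond. The forecaster pictured one motion with no intermediate, so the path should run in one stage. The forecaster guessed a value for the barrier from that same picture.

B: Then to the calculation. Which conventions apply?

A: Barriers are counted from the minimum at the reactant end of the path; unless something else is named they are given in electronic energy, in the gas phase, at B3LYP-D3(BJ)/def2-SVP. The charges are IAO charges and the bond orders are of Wiberg's kind, in the IAO basis.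

B: Where do C6-S5 and C2-O3 stand on the climb?

A: At 25% of the stretch of the path in which the bonds change the electronic energy at B3LYP-D3(BJ)/def2-SVP in the gas phase is 16.3 kcal/mol above the minimum at the reactant end of the path, with C6-S5 at 2.48 Å (bond order 0.20), C2-O3 at 1.52 Å (0.83).

B: Where does the transition state lie?

A: The transition state lies at 45% of the stretch of the path in which the bonds change. On its character, the blind forecast that the transition state would be early does not hold: judged by how far the bond changes have come at the transition state, 50% on average (under 40% early, over 60% late), the transition state is central; the per cent of the stretch says where it lies on the way, which is another measure.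

B: How high is the saddle point?

A: The calculation gives a barrier in electronic energy above the minimum at the reactant end of the path at ωB97M-V/def2-TZVP//B3LYP-D3(BJ)/def2-SVP in the gas phase that comes to 22.3 kcal/mol. Beside it stands a barrier in electronic energy above the minimum at the reactant end of the path at B3LYP-D3(BJ)/def2-SVP in the gas phase that comes to 21.5 kcal/mol. The blind forecast of 17.0 kcal/mol for the barrier in electronic energy above the minimum at the reactant end of the path at B3LYP-D3(BJ)/def2-SVP in the gas phase lies 4.5 kcal/mol under the calculated value.

B: Do C6-S5 and C2-O3 change together or one after the other?

A: C6-S5 reaches half of its change at 43% of the stretch of the path in which the bonds change. C2-O3 reaches half of its change at 46% of that stretch. The blind forecast that C2-O3 would change before C6-S5 along the path stays open: the calculation does not settle it. As for the form of the path, the forecast that the path would run in one stage holds: along the path the bonds change in one stage.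

B: And C6-S5 and C2-O3 beyond the transition state?

A: At 98% of the stretch of the path in which the bonds change the electronic energy at B3LYP-D3(BJ)/def2-SVP in the gas phase is 9.3 kcal/mol above the minimum at the reactant end of the path, with C6-S5 at 1.89 Å (bond order 0.76), C2-O3 at 2.78 Å (0.05). At 98% of that stretch the path is not yet at its end: the energy there lies 5.1 kcal/mol above the minimum at the product end of the path. The step has a reaction energy in electronic energy between the minima at the two ends of the path at B3LYP-D3(BJ)/def2-SVP in the gas phase that comes to 4.2 kcal/mol. The def2-SVP basis is too small for the bonds of oxidised sulfur. B3LYP-D3(BJ)/def2-SVP puts this step's reaction energy too high: on the same geometries ωB97M-V/def2-TZVP gives -4.5 kcal/mol. In electronic energy the step is therefore downhill, not uphill.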